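`C[C:5](=[CH2:1])[CH2:4][S@@:8](C)=[N:7]S(=O)(=O)C(F)F`

C1-N7 has to form and C4-S8 has to break in `C[C:5](=[CH2:1])[CH2:4][S@@:8](C)=[N:7]S(=O)(=O)C(F)F>>C[C:5]([CH2:1][N:7](S(=O)(=O)C(F)F)[S:8]C)=[CH2:4]`. As drawn, from left to right, this step is a [2,3] rearrangement of an allyl sulfilimine to an N-allyl sulfenamide.

Read from the drawing, the three carbons C1, C5 and C4 stay linked in a chain, with a methyl group on C5 on both sides of the arrow. C1-C5 and N7-S8 each drop to a single bond and C5-C4 rises to a double bond. S8 keeps its methyl group and stays bonded to N7, and N7 keeps the sulfonyl group with its difluoromethyl end. On the left the chain is attached to sulfur through C4; on the right it is attached to nitrogen through C1.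

The saddle point and the minima on both sides were optimised at B3LYP-D3(BJ)/def2-SVP. Every other level in this discussion is a single point on those structures. How high is the barrier at each level? How far does each number stand from the one at the level of the geometry? And what does each level give for the reaction energy?

Unless something else is named, barriers are counted from the reactant at its lowest located minimum and given in electronic energy, in the gas phase, at B3LYP-D3(BJ)/def2-SVP. The calculation starts from a barrier of 11.0 kcal/mol above the reactant at its lowest located minimum, in electronic energy at B3LYP-D3(BJ)/def2-SVP in the gas phase. The levels then run by name, one functional after another, and one basis set after another within a name. The opening single point yields a barrier of 16.8 kcal/mol above the reactant at its lowest located minimum, in electronic energy at M06-2X/6-31G(d)//B3LYP-D3(BJ)/def2-SVP in the gas phase. Its partner with the second basis set gives a barrier of 20.6 kcal/mol above the reactant at its lowest located minimum, in electronic energy at M06-2X/def2-TZVP//B3LYP-D3(BJ)/def2-SVP in the gas phase. The next name, with a single point of its own, returns a barrier of 18.4 kcal/mol above the reactant at its lowest located minimum, in electronic energy at PBE0-D3(BJ)/def2-TZVP//B3LYP-D3(BJ)/def2-SVP in the gas phase. The final name comes with two basis sets, and the first of them gives a barrier of 17.3 kcal/mol above the reactant at its lowest located minimum, in electronic energy at ωB97X-D/def2-SVP//B3LYP-D3(BJ)/def2-SVP in the gas phase. The second of them gives a barrier of 21.5 kcal/mol above the reactant at its lowest located minimum, in electronic energy at ωB97X-D/def2-TZVP//B3LYP-D3(BJ)/def2-SVP in the gas phase.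

Now the reaction energies, taken in the same order. The level of the geometry has a -25.8 kcal/mol reaction energy between the reactant and the product, each at its lowest located minimum, in electronic energy at B3LYP-D3(BJ)/def2-SVP in the gas phase. The opening single point gives a -26.4 kcal/mol reaction energy between the reactant and the product, each at its lowest located minimum, in electronic energy at M06-2X/6-31G(d)//B3LYP-D3(BJ)/def2-SVP in the gas phase. Its partner yields a -18.8 kcal/mol reaction energy between the reactant and the product, each at its lowest located minimum, in electronic energy at M06-2X/def2-TZVP//B3LYP-D3(BJ)/def2-SVP in the gas phase. The next name returns a -15.7 kcal/mol reaction energy between the reactant and the product, each at its lowest located minimum, in electronic energy at PBE0-D3(BJ)/def2-TZVP//B3LYP-D3(BJ)/def2-SVP in the gas phase. The final pair opens with a -29.0 kcal/mol reaction energy between the reactant and the product, each at its lowest located minimum, in electronic energy at ωB97X-D/def2-SVP//B3LYP-D3(BJ)/def2-SVP in the gas phase. It closes with a -18.3 kcal/mol reaction energy between the reactant and the product, each at its lowest located minimum, in electronic energy at ωB97X-D/def2-TZVP//B3LYP-D3(BJ)/def2-SVP in the gas phase.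

That leaves the distance of each barrier from the number at the level of the geometry, again in the same order of levels. For the opening single point, set against B3LYP-D3(BJ)/def2-SVP, M06-2X/6-31G(d)//B3LYP-D3(BJ)/def2-SVP raises the barrier, counted from the reactant at its lowest located minimum, by 5.8 kcal/mol; both barriers are in electronic energy in the gas phase. For its partner, set against B3LYP-D3(BJ)/def2-SVP, M06-2X/def2-TZVP//B3LYP-D3(BJ)/def2-SVP raises the barrier, counted from the reactant at its lowest located minimum, by 9.6 kcal/mol; both barriers are in electronic energy in the gas phase. For the next name, set against B3LYP-D3(BJ)/def2-SVP, PBE0-D3(BJ)/def2-TZVP//B3LYP-D3(BJ)/def2-SVP raises the barrier, counted from the reactant at its lowest located minimum, by 7.4 kcal/mol; both barriers are in electronic energy in the gas phase. For the first of the final pair, set against B3LYP-D3(BJ)/def2-SVP, ωB97X-D/def2-SVP//B3LYP-D3(BJ)/def2-SVP raises the barrier, counted from the reactant at its lowest located minimum, by 6.3 kcal/mol; both barriers are in electronic energy in the gas phase. For the second of that pair, set against B3LYP-D3(BJ)/def2-SVP, ωB97X-D/def2-TZVP//B3LYP-D3(BJ)/def2-SVP raises the barrier, counted from the reactant at its lowest located minimum, by 10.5 kcal/mol; both barriers are in electronic energy in the gas phase.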